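Look at what sits on the reacting atoms in `CC(=O)[N-:5]/[N+:4](C)=[N:9]/C.CO[C:8](C)=[CH2:6]>>CO[C@:8]1(C)[N:9](C)[N:4](C)[N:5](C(C)=O)[CH2:6]1`. On the left, N5 carries the acetyl group and the formal negative charge, N4 in the middle carries a methyl group and the formal positive charge, and N9 carries a methyl group. On the alkene, C8 bears a methoxy group and a methyl group, while C6 is a methylene end. Which bonds have to change? N9-C8 forms and N5-C6 forms, N9-N4 drops to a single bond, and C8-C6 drops to a single bond. The product as drawn is a five-membered ring of three nitrogens and two carbons.

As drawn, from left to right, this step is a 1,3-dipolar cycloaddition of an azimine to an alkene.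

Where do the structures come from? The saddle point and the minima on both sides were optimised at B3LYP-D3(BJ)/def2-SVP, and this saddle point has the endo shape. Endo and exo go by the alkene's methyl group here, and not by its ether group. Two further levels, B3LYP-D3(BJ)/6-31G(d) and M06-2X/6-31G(d), are single points on those structures. Barriers are counted from the separated molecules; unless something else is named they are given in electronic energy, in the gas phase, at B3LYP-D3(BJ)/def2-SVP.

Now you can put the open question: what do the other two levels do to the barrier of this step? What do you get with a change of basis set alone? Going from B3LYP-D3(BJ)/def2-SVP to B3LYP-D3(BJ)/6-31G(d)//B3LYP-D3(BJ)/def2-SVP, in electronic energy in the gas phase, moves the barrier, counted from the separated molecules, by 0.6 kcal/mol, which counts as about the same. And with a change of functional on top of that basis set? Going from B3LYP-D3(BJ)/def2-SVP to M06-2X/6-31G(d)//B3LYP-D3(BJ)/def2-SVP, in electronic energy in the gas phase, raises the barrier, counted from the separated molecules, by 3.3 kcal/mol. And the barriers themselves? Keeping the structures of the saddle point and of the minima on both sides as B3LYP-D3(BJ)/def2-SVP gave them, the barrier in electronic energy above the separated molecules in the gas phase is 9.7 kcal/mol at B3LYP-D3(BJ)/def2-SVP, 10.3 kcal/mol at B3LYP-D3(BJ)/6-31G(d) and 13.0 kcal/mol at M06-2X/6-31G(d).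

What about the energy of the whole reaction, from the separate reactants to the separate product? Taking the levels in the same order, the calculation has a -42.1 kcal/mol reaction energy in electronic energy between the separate, relaxed molecules of the two sides at B3LYP-D3(BJ)/def2-SVP in the gas phase. Next comes a -40.6 kcal/mol reaction energy in electronic energy between the separate, relaxed molecules of the two sides at B3LYP-D3(BJ)/6-31G(d)//B3LYP-D3(BJ)/def2-SVP in the gas phase. Last stands a -49.6 kcal/mol reaction energy in electronic energy between the separate, relaxed molecules of the two sides at M06-2X/6-31G(d)//B3LYP-D3(BJ)/def2-SVP in the gas phase. Outside that comparison, ωB97M-V/def2-TZVP, which benchmarks usually find more accurate, gives this step a barrier of 18.3 kcal/mol and a reaction energy of -44.0 kcal/mol on the same geometries.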